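What happens to the atoms when this nitrile oxide meets this fluorinated quinone, and what should I allow for on the barrier of a next step of the same class?

Let us start with the reaction as drawn, and with the groups on its reacting atoms: `CC[C:8]#[N+:1][O-:3].O=C1C=C(F)C(=O)[CH:5]=[CH:4]1>>CC[C:8]1=[N:1][O:3][C@@H:4]2C(=O)C=C(F)C(=O)[C@H:5]12`. The step drawn here, read from left to right, is a 1,3-dipolar cycloaddition of a nitrile oxide to an alkene.

Take the left-hand molecule to begin with. C8 carries an ethyl group and is triply bonded to N1, and N1 carries O3. As drawn, N1 has a formal positive charge and O3 a formal negative one, and the open ends of this three-atom chain are C8 and O3.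

The other molecule is a six-membered ring with two carbonyl groups and two carbon-carbon double bonds. The double bond that reacts lies between C4 and C5. Each of these two atoms bears one hydrogen and is bonded to a carbonyl carbon. Fluorine stands on the other ring double bond. Look closely at the two carbonyl carbons: the one bonded to C5 has the fluorine-bearing carbon as its other ring neighbour, while the one bonded to C4 has a hydrogen-bearing carbon there. The two ends of the reacting double bond are therefore different, and the drawing tells us how they pair up.

Two bonds form, C8-C5 and O3-C4. In the same step, the triple bond C8-N1 becomes a double bond and C5-C4 drops to a single bond. At the saddle point, C8, N1, O3, C4 and C5 form a ring of five atoms.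

The product has a new five-membered ring of three carbons, one nitrogen and one oxygen, fused to the six-membered ring. C4 now bears O3 and a hydrogen, C5 bears C8 and a hydrogen, and the formal charges on N1 and O3 are gone.

Both barriers are electronic energies in the gas phase, counted from the complex of the two partners, on geometries from B3LYP-D3(BJ)/def2-SVP. The two molecules first bind to a complex that lies 12.2 kcal/mol below them at B3LYP-D3(BJ)/def2-SVP; from the separated molecules the saddle point stands at 1.7 kcal/mol: the barriers here count from the complex, where the climb starts. Keep basis-set superposition in mind: with a double-zeta basis, partners that sit close use each other's basis functions, so the complex and the saddle point both come out a few kcal/mol too low relative to the separated molecules. From B3LYP-D3(BJ)/def2-SVP to B3LYP-D3(BJ)/def2-TZVP this step's barrier goes from 13.9 kcal/mol to 14.4 kcal/mol: by +0.5 kcal/mol. Of its class 1,474 steps are computed alike: for them that move has a median of +0.7 kcal/mol, and eight of ten lie between +0.1 kcal/mol and +1.2 kcal/mol: this step lies inside that span. Add the class's median to a barrier at B3LYP-D3(BJ)/def2-SVP: in eight of ten or more of these steps the sum lay within 0.6 kcal/mol of the barrier at B3LYP-D3(BJ)/def2-TZVP; on a next step of the class allow for as much. For this step the sum is 14.6 kcal/mol and the barrier at B3LYP-D3(BJ)/def2-TZVP 14.4 kcal/mol: 0.2 kcal/mol apart, within the allowance; without the median added the miss is 0.5 kcal/mol; this step is one of the 1,474 steps counted.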